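`[BH3-:8][NH3+:1].c1ccc(/[CH:6]=[N:2]/c2ncco2)cc1>>[BH2:8][NH2:1].c1ccc([CH2:6][NH:2]c2ncco2)cc1`

`[BH3-:8][NH3+:1].COC/[N:2]=[CH:6]/c1ccccc1>>[BH2:8][NH2:1].COC[NH:2][CH2:6]c1ccccc1`

One class holds both reactions shown: taken from left to right as drawn, either one is a transfer of two hydrogens from an amine borane to an imine.

One group separates the two drawings: N2 carries an oxazol-2-yl ring in the oxazol-2-yl member and a methoxymethyl chain in the methoxymethyl member. The left-hand side of each reaction holds two molecules. One is the amine borane, the same in both members, with B8 bonded to N1, three hydrogens on each of these atoms, a formal negative charge on boron and a formal positive charge on nitrogen. H8 is one of the hydrogens on B8, and H1 is one of those on N1. The other molecule is the imine, with a double bond between C6 and N2.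

The right-hand side also holds two molecules. In the boron partner, B8 and N1 each carry two hydrogens, and the formal charges are gone. The imine has become an amine, with a methylene carbon at C6 and one hydrogen on N2. The bond changes are the same in both members. Two bonds form, H1-N2 and H8-C6. Two break, H1-N1 and B8-H8. C6-N2 drops to a single bond.

The changed group stands directly on N2 on both sides, on an atom whose bonds change, and C6 lies one atom further off. In the oxazol-2-yl member, N2 is bonded to the carbon between the oxygen and the nitrogen of a five-membered ring. In the methoxymethyl member, N2 is bonded to a methylene carbon, and that carbon's oxygen carries a methyl group.

A difference of 1.0 kcal/mol or less is too close to call; above that, the lower reaction energy is the more negative or less positive one; reactants and products keep their gas-phase structures, and the solvent model is applied to these in a single-point calculation; only the medium changes; the reaction energies stay electronic and at B3LYP-D3(BJ)/def2-SVP; either member's reaction energy is a difference between the separate, relaxed molecules of the two sides: right-hand side less left-hand side.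

Taken in the gas phase, the reaction energy is -27.1 kcal/mol in the oxazol-2-yl member's case and -26.2 kcal/mol in the methoxymethyl member's: too close to call, the difference being 0.9 kcal/mol.

In a conductor-like polarizable continuum model of toluene the reaction energy of the oxazol-2-yl member is -21.3 kcal/mol and that of the methoxymethyl member -20.0 kcal/mol: a difference of 1.3 kcal/mol, and the oxazol-2-yl member lies lower.

Run the methoxymethyl member's reaction forwards and the oxazol-2-yl member's backwards, on paper: the energy of that exchange is the methoxymethyl member's reaction energy less the oxazol-2-yl member's.

From the gas phase to the conductor-like model of toluene, +5.8 kcal/mol is the shift of the oxazol-2-yl member's reaction energy and +6.2 kcal/mol that of the methoxymethyl member's; the difference reads +0.9 kcal/mol in the gas phase and +1.3 kcal/mol in the conductor-like model of toluene and so changes by 0.4 kcal/mol.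

For 151 pairs from 125 reactions of the class, this change of medium shifts a reaction energy by 6.0 kcal/mol and the difference within a pair by 0.3 kcal/mol, median sizes; in eight pairs out of ten the difference changes by at most 0.6 kcal/mol; a lower member can be named in the gas phase in 95 pairs: in the conductor-like model of toluene the same member is lower in 93, the other in none, and the call is too close in 2; this pair was itself counted.

In the case of one more pair from this class, carry the difference in the gas phase over unchanged; eight times out of ten the difference in the conductor-like model of toluene lies within 0.6 kcal/mol of that; the ranking is kept in 93 of 95 ranked pairs; for a single reaction energy the median shift is 6.0 kcal/mol, two times the difference's 0.3 kcal/mol or more; agreement between the two settings is counted; the accuracy of the continuum model is a separate matter.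

This pair: a change of 0.4 kcal/mol in the difference, within the 0.6 kcal/mol that covers eight pairs in ten; in the gas phase no lower member can be named, while in the conductor-like model of toluene the oxazol-2-yl member lies lower.

How often such an estimate holds was counted on some computed cases of the class; for further cases it may hold less often.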